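Which groups sit on the reacting atoms? The step as drawn is `CC(=O)N(C)c1ccc[c:3]([C:6](=O)[N:8]=[N+:7]=[N-:5])c1>>CC(=O)N(C)c1ccc[c:3]([N:8]=[C:6]=O)c1.[N:7]#[N:5]`. The ring carbon C3 bears the carbonyl carbon C6, and C6 carries an oxygen and the azide chain of N8, N7 and N5. N8 is the nitrogen bonded to C6, N7 is the central nitrogen with the formal positive charge, and N5 is the end nitrogen with the formal negative charge. Two ring carbons bearing hydrogen stand next to C3. One of them lies between C3 and the ring carbon that holds an amide nitrogen, and this nitrogen carries a methyl group and an acetyl group. That amide group bears no labels and appears unchanged on both sides of the reaction.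

Which bonds must change? Set side by side, the two sides show C3 bonded to N8 in place of C6. C3-N8 forms and C3-C6 breaks, so the ring shifts from carbon to nitrogen. N8-N7 breaks as well, which frees N7 and N5 as dinitrogen, `[N:7]#[N:5]`. C6-N8 rises to a double bond, and N7-N5 rises to a triple bond.

What remains on the ring? The organic product is `CC(=O)N(C)c1ccc[c:3]([N:8]=[C:6]=O)c1`, with an isocyanate group on C3. N8 joins the ring to C6, and C6 keeps its oxygen. The drawn product side carries no formal charges, and the one reactant has become two products.

How high does the saddle point of this step lie? Energies are electronic, at B3LYP-D3(BJ)/def2-SVP; the barrier is counted from the minimum at the reactant end of the path; each number in a solvent rests on single points at the gas-phase geometries and is set against the gas phase; 0.5 kcal/mol or less counts as about the same. The calculation finds a barrier of 40.9 kcal/mol in the gas phase. With the conductor-like model, acetonitrile lowers the barrier by 2.2 kcal/mol; toluene lowers it by 1.3 kcal/mol. With SMD, acetonitrile lowers the barrier by 1.8 kcal/mol; toluene lowers it by 0.7 kcal/mol. The two continuum models part most for toluene: SMD gives a barrier 0.6 kcal/mol higher than the conductor-like model.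

Where on the drawn structures does the change fall? By charge is meant the IAO charge. The labelled atoms are the ring carbon C3, the carbonyl carbon C6 and the three azide nitrogens N8, N7 and N5: C3-N8 forms, C3-C6 and N8-N7 break, C6-N8 rises to a double bond and N7-N5 rises to a triple bond. The labelled atoms bear 0.39 e less charge, whatever its sign, at the transition state than at the reactant end of the path. Take 100 steps computed alike whose labelled atoms bear over 0.10 e less charge, signs aside, at the transition state: acetonitrile in the conductor-like model lowers the barrier in 31 of them, leaves it about the same in 35 and raises it in 34; this step is among the 31 with the lower barrier; in SMD acetonitrile lowers this step's barrier. This step's gas-phase barrier is better taken from ωB97M-V/def2-TZVP, which on the same geometries gives 31.7 kcal/mol.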